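The groups at the reacting atoms can be read off the drawing: `CCC[CH2:6][OH:5].C[C@@H](Cl)[CH:9]=[O:2]>>CCC[CH:6]=[O:5].C[C@@H](Cl)[CH2:9][OH:2]`. The step drawn here, read from left to right, is an uncatalysed transfer of two hydrogens from an alcohol to a carbonyl group. In the alcohol `CCC[CH2:6][OH:5]`, C6 carries O5 of the hydroxyl group, a propyl chain and two hydrogens, one of which is H6; H5 is the hydroxyl hydrogen on O5. In the aldehyde `C[C@@H](Cl)[CH:9]=[O:2]`, C9 carries one hydrogen and the doubly bonded O2, and its remaining neighbour is a stereocentre bearing chlorine, a methyl group and a hydrogen. Both reactants and both products are drawn neutral. H6 passes from C6 to C9: H6-C6 breaks and H6-C9 forms. H5 passes from O5 to O2: O5-H5 breaks and H5-O2 forms. C6-O5 rises to a double bond, and `CCC[CH:6]=[O:5]` is the resulting aldehyde, with one hydrogen left on C6. C9-O2 drops to a single bond, and `C[C@@H](Cl)[CH2:9][OH:2]` is the resulting alcohol, in which C9 carries two hydrogens and O2 carries the former H5. The geometries are those optimised in the gas phase, and a solvent model enters by single-point energies on them; barriers are heights above the separated molecules; the barriers told here are electronic energies, all at B3LYP-D3(BJ)/def2-SVP. For this step the calculation gives a barrier of 18.6 kcal/mol in a conductor-like polarizable continuum model of acetonitrile and of 17.8 kcal/mol in the SMD (solvation model based on density) continuum model of acetonitrile, and the shift is -0.8 kcal/mol. Taking the 249 counted steps of the class together, eight of ten shifts lie from -1.0 kcal/mol to -0.5 kcal/mol, around a median of -0.8 kcal/mol; this step, itself counted, lies within that span. For a further step that belongs to this class, take 0.8 kcal/mol off the value in the conductor-like model of acetonitrile, and the result estimates that step's barrier in the SMD model of acetonitrile; the margin on that is 0.3 kcal/mol (so far does the span reach from its median); the margin takes up the spread of the shift: how near a continuum model comes to a real solvent is another matter. Put to this step, the rule gives 18.6 kcal/mol less 0.8 kcal/mol, or 17.8 kcal/mol: to the tenth the barrier computed in the SMD model of acetonitrile; the barrier in the conductor-like model of acetonitrile, left as it is, lies 0.8 kcal/mol from the value computed in the SMD model of acetonitrile. On the same geometries the more reliable ωB97M-V/def2-TZVP puts this step's gas-phase barrier 8.2 kcal/mol higher than B3LYP-D3(BJ)/def2-SVP does.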